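`C[N+:6](=[CH2:9])[N-:2]C(=O)C(F)(F)F.CCC[CH:5]=[CH2:7]`

We need two new bonds here, C9-C5 and N2-C7, and the step as drawn is `C[N+:6](=[CH2:9])[N-:2]C(=O)C(F)(F)F.CCC[CH:5]=[CH2:7]>>CCC[C@@H:5]1[CH2:9][N:6](C)[N:2](C(=O)C(F)(F)F)[CH2:7]1`. C9-N6 drops to a single bond, and C5-C7 drops to a single bond.

Let us read the structures. In `[CH2:9]=[N+:6](C)[N-:2]C(=O)C(F)(F)F`, N6 carries the positive formal charge and a methyl group, N2 carries the negative formal charge and the trifluoroacetyl group, and C9 is a methylene end on N6. In `[CH2:7]=[CH:5]CCC`, C5 carries the propyl group and C7 is a methylene end. On the right, `CCC[C@@H:5]1[CH2:9][N:6](C)[N:2](C(=O)C(F)(F)F)[CH2:7]1` holds a five-membered ring of C5, C9, N6, N2 and C7.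

The step drawn here, read from left to right, is a 1,3-dipolar cycloaddition of an azomethine imine to an alkene.

We locate the saddle point of this step, which has the endo shape, and the minima on both sides at B3LYP-D3(BJ)/def2-SVP, in gas phase. Every other level we use is a single point on those same structures. How high does this saddle point stand above the separated molecules? And how far does that number differ when we keep the structures and change the level?

Unless something else is named, barriers are counted from the separated molecules and given in electronic energy, in the gas phase, at B3LYP-D3(BJ)/def2-SVP.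

We begin with the level that differs from ours in the basis set alone. For this saddle point, from B3LYP-D3(BJ)/def2-SVP to B3LYP-D3(BJ)/6-31G(d)//B3LYP-D3(BJ)/def2-SVP the barrier, counted from the separated molecules, moves by 0.4 kcal/mol: the two values count as about the same; both barriers are in electronic energy in the gas phase.

Next in line is the level that pairs that basis set with another functional. On the same structures, from B3LYP-D3(BJ)/def2-SVP to M06-2X/6-31G(d)//B3LYP-D3(BJ)/def2-SVP the barrier, counted from the separated molecules, rises by 2.9 kcal/mol; both barriers are in electronic energy in the gas phase.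

Two levels remain, and each brings another functional. With the first of them, from B3LYP-D3(BJ)/def2-SVP to PBE0-D3(BJ)/def2-TZVP//B3LYP-D3(BJ)/def2-SVP the barrier, counted from the separated molecules, rises by 3.0 kcal/mol; both barriers are in electronic energy in the gas phase. The last one returns to our own basis set, and there from B3LYP-D3(BJ)/def2-SVP to ωB97X-D/def2-SVP//B3LYP-D3(BJ)/def2-SVP the barrier, counted from the separated molecules, rises by 2.9 kcal/mol; both barriers are in electronic energy in the gas phase.

Now we can write the barriers themselves on the board, in the same order of levels. In the calculation, level after level on the same structures (the saddle point and the minima on both sides, from B3LYP-D3(BJ)/def2-SVP), the barrier in electronic energy above the separated molecules in the gas phase reads 5.9 kcal/mol at B3LYP-D3(BJ)/def2-SVP, 5.5 kcal/mol at B3LYP-D3(BJ)/6-31G(d), 8.8 kcal/mol at M06-2X/6-31G(d), 8.9 kcal/mol at PBE0-D3(BJ)/def2-TZVP and 8.8 kcal/mol at ωB97X-D/def2-SVP.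

What about the two ends of the step, with `CCC[C@@H]1CN(C)N(C(=O)C(F)(F)F)C1` on one side and the two starting molecules on the other?

We start from the level of the geometry, which gives a -45.8 kcal/mol reaction energy in electronic energy between the separate, relaxed molecules of the two sides at B3LYP-D3(BJ)/def2-SVP in the gas phase. Beside it we write a -45.9 kcal/mol reaction energy in electronic energy between the separate, relaxed molecules of the two sides at B3LYP-D3(BJ)/6-31G(d)//B3LYP-D3(BJ)/def2-SVP in the gas phase. Next comes a -52.3 kcal/mol reaction energy in electronic energy between the separate, relaxed molecules of the two sides at M06-2X/6-31G(d)//B3LYP-D3(BJ)/def2-SVP in the gas phase. Then we have a -47.8 kcal/mol reaction energy in electronic energy between the separate, relaxed molecules of the two sides at PBE0-D3(BJ)/def2-TZVP//B3LYP-D3(BJ)/def2-SVP in the gas phase. Last stands a -54.3 kcal/mol reaction energy in electronic energy between the separate, relaxed molecules of the two sides at ωB97X-D/def2-SVP//B3LYP-D3(BJ)/def2-SVP in the gas phase.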